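Which bonds have to be made and broken when these two molecules react, `C[Si](C)(C)[N:8]=[N+:6]=[N-:9].C[C:3]#[C:5]Br>>C[Si](C)(C)[n:8]1[n:6][n:9][c:3](C)[c:5]1Br`?

As drawn, from left to right, this step is a 1,3-dipolar cycloaddition of an azide to an alkyne.

Two bonds have to be made: N8-C5 and N9-C3. Neither exists in the starting molecules, and each joins an end of the azide to an end of the alkyne. Nothing leaves either molecule, and the drawing shows no bond breaking outright. Three bonds stay in place and change their order instead: N8-N6, N6-N9 and C5-C3.

Take the azide, `C[Si](C)(C)[N:8]=[N+:6]=[N-:9]`, atom by atom. N8 is the nitrogen that carries the silicon, and that silicon holds three methyl groups. From N8 the chain runs to N6, the middle nitrogen, which carries the formal plus charge, and on to N9, the terminal nitrogen, which carries the formal minus charge and has no substituent. N8-N6 and N6-N9 are both drawn as double bonds.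

The alkyne, `C[C:3]#[C:5]Br`, has three carbons. C3 carries a methyl group, C5 carries a bromine atom, and C5-C3 is drawn as a triple bond.

The labels fix which ends pair up: N8, the nitrogen with the silyl group, meets C5, the carbon with the bromine, and N9, the bare terminal nitrogen, meets C3, the carbon with the methyl group.

The product, `C[c:3]1[n:9][n:6][n:8]([Si](C)(C)C)[c:5]1Br`, has a five-membered ring of three nitrogens and two carbons, closed by N8-C5 and N9-C3, in which N8 keeps its silyl group, C3 its methyl group and C5 its bromine, and the formal charges of the azide are gone.

Electronic energies in the gas phase, barriers from the separated molecules; both levels on geometries from B3LYP-D3(BJ)/def2-SVP.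

25.3 kcal/mol at B3LYP/def2-SVP, 17.2 kcal/mol at B3LYP-D3(BJ)/def2-SVP: this step's barrier moves by -8.1 kcal/mol between the two.

Among the 125 steps of its class computed alike the median move is -6.6 kcal/mol; between -8.0 kcal/mol and -5.2 kcal/mol lie eight of ten: this step lies under the lower end of that span.

Add the class's median to a barrier at B3LYP/def2-SVP: in eight of ten or more of these steps the sum lay within 1.4 kcal/mol of the barrier at B3LYP-D3(BJ)/def2-SVP; on a next step of the class allow for as much.

This step's own sum, 18.7 kcal/mol, misses its barrier at B3LYP-D3(BJ)/def2-SVP by 1.5 kcal/mol: more than the allowance.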